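In `C1CC1[N+:7](=[CH2:2])[O-:4].Clc1ccc([C:9]#[CH:5])cc1>>Clc1ccc([C:9]2=[CH:5][O:4][N:7](C3CC3)[CH2:2]2)cc1`, two bonds have to be made, C2-C9 and O4-C5, and none has to be broken outright. C2 is the methylene carbon of `[CH2:2]=[N+:7]([O-:4])C1CC1`, joined by a double bond to N7. N7 also carries the cyclopropyl ring and O4, with a formal positive charge on N7 and a formal negative charge on O4. C9 and C5 are the two carbons of the triple bond in `[CH:5]#[C:9]c1ccc(Cl)cc1`: C9 bears the chlorophenyl ring and C5 bears a hydrogen. In the drawing, C2-N7 drops to a single bond, C9-C5 goes from triple to double, and both formal charges are gone. N7-O4 is drawn single on both sides. The product `Clc1ccc([C:9]2=[CH:5][O:4][N:7](C3CC3)[CH2:2]2)cc1` carries a ring of five atoms. That ring runs from C2 through C9, C5, O4 and N7 back to C2. The cyclopropyl ring stays on N7 and the chlorophenyl ring stays on C9. The step drawn here, read from left to right, is a 1,3-dipolar cycloaddition of a nitrone to an alkyne.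

Throughout, unless something else is named, barriers are counted from the complex of the two partners and given in electronic energy, in the gas phase, at B3LYP-D3(BJ)/def2-SVP. Likewise, the bond orders are of Wiberg's kind, in the IAO basis.

Along the path, the pairs to watch are C2 with C9 and O4 with C5. At 1% of the stretch of the path in which the bonds change, the electronic energy at B3LYP-D3(BJ)/def2-SVP in the gas phase is 6.5 kcal/mol above the complex of the two partners, with C2-C9 at 2.75 Å (bond order 0.05), O4-C5 at 2.44 Å (0.07).

Where does the transition state lie? 43% of the stretch of the path in which the bonds change lies before the transition state. The climb to the saddle point comes out as a 16.6 kcal/mol barrier at B3LYP-D3(BJ)/def2-SVP in the gas phase, in electronic energy, above the complex of the two partners. Right beside it stands a 19.4 kcal/mol barrier at ωB97M-V/def2-TZVP//B3LYP-D3(BJ)/def2-SVP in the gas phase, in electronic energy, above the complex of the two partners.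

How far have the bond changes come at that saddle point? Judged by how far the bond changes have come at the transition state, 33% on average (under 40% early, over 60% late), the transition state is early; the per cent of the stretch says where it lies on the way, which is another measure.

Which of the two new bonds has come further there, O4-C5 or C2-C9? At the transition state, O4-C5 and C2-C9 are about equally far along.

And along the whole path, do C2-C9 and O4-C5 change one after the other or side by side? Along the path C2-C9 and O4-C5 change together. The path runs in one stage.

Where on the stretch does each new bond reach the midpoint of its change? C2-C9 reaches half of its change at 55% of the stretch of the path in which the bonds change, and O4-C5 reaches half of its change at 55% of that stretch.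

The next look goes to C2 and C9, and to O4 and C5. At 75% of the stretch of the path in which the bonds change, the electronic energy at B3LYP-D3(BJ)/def2-SVP in the gas phase is 4.4 kcal/mol below the complex of the two partners, with C2-C9 at 1.80 Å (bond order 0.78), O4-C5 at 1.66 Å (0.81). At 75% of that stretch the path is not yet at its end: the energy there lies 36.8 kcal/mol above the minimum at the product end of the path. The whole step comes out with a reaction energy of -41.2 kcal/mol at B3LYP-D3(BJ)/def2-SVP in the gas phase, in electronic energy, between the minima at the two ends of the path.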